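The reaction `O=C1CC[N+:2](=[CH2:8])[N-:3]1.C[C:6]#[C:4]c1cccc(Cl)c1>>C[C:6]1=[C:4](c2cccc(Cl)c2)[N:3]2C(=O)CC[N:2]2[CH2:8]1` asks for two new bonds: C8-C6 and N3-C4. C8 is the methylene carbon on N2, and N2 is a member of the five-membered ring, drawn with the positive charge. N3 is its ring neighbour, bonded to the carbonyl carbon and drawn with the negative charge. In the alkyne, C6 bears the methyl group and C4 bears the meta-chlorophenyl group. No bond breaks as drawn. C8-N2 drops to a single bond. C6-C4, a triple bond in the alkyne, stands as a double bond in the product. Both formal charges are gone in the product, where a new five-membered ring shares the nitrogen-nitrogen bond with the old one.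

As drawn, from left to right, this step is a 1,3-dipolar cycloaddition of an azomethine imine to an alkyne.

How high is the barrier of this step, and how much of that number belongs to the level of theory? The saddle point and the minima on both sides were optimised at B3LYP-D3(BJ)/def2-SVP. Every other level named below is a single point on those geometries. What does each of these levels do to the barrier, and what barrier stands at each of them? Unless something else is named, an energy here is an electronic energy at B3LYP-D3(BJ)/def2-SVP in the gas phase and a barrier is counted from the separated molecules.

The shifts settle the first of these questions. Take M06-2X/6-311+G(d,p) to begin with. From B3LYP-D3(BJ)/def2-SVP to M06-2X/6-311+G(d,p)//B3LYP-D3(BJ)/def2-SVP the barrier, counted from the separated molecules, rises by 4.5 kcal/mol; both barriers are in electronic energy in the gas phase.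

What does ωB97X-D/6-311+G(d,p), on the same basis set, do to that saddle point? From B3LYP-D3(BJ)/def2-SVP to ωB97X-D/6-311+G(d,p)//B3LYP-D3(BJ)/def2-SVP the barrier, counted from the separated molecules, rises by 4.9 kcal/mol; both barriers are in electronic energy in the gas phase.

And PBE0-D3(BJ)/def2-TZVP, on another basis set? From B3LYP-D3(BJ)/def2-SVP to PBE0-D3(BJ)/def2-TZVP//B3LYP-D3(BJ)/def2-SVP the barrier, counted from the separated molecules, rises by 2.9 kcal/mol; both barriers are in electronic energy in the gas phase.

With the shifts told, what are the barriers themselves? The optimised saddle point carries a 5.9 kcal/mol barrier above the separated molecules, in electronic energy at B3LYP-D3(BJ)/def2-SVP in the gas phase. The first single point gives a 10.4 kcal/mol barrier above the separated molecules, in electronic energy at M06-2X/6-311+G(d,p)//B3LYP-D3(BJ)/def2-SVP in the gas phase. The second brings a 10.8 kcal/mol barrier above the separated molecules, in electronic energy at ωB97X-D/6-311+G(d,p)//B3LYP-D3(BJ)/def2-SVP in the gas phase. The third yields an 8.8 kcal/mol barrier above the separated molecules, in electronic energy at PBE0-D3(BJ)/def2-TZVP//B3LYP-D3(BJ)/def2-SVP in the gas phase.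

The step as a whole is a separate question: how much energy lies between the two sides of the drawn reaction? The calculation arrives at a reaction energy of -57.2 kcal/mol between the separate, relaxed molecules of the two sides, in electronic energy at B3LYP-D3(BJ)/def2-SVP in the gas phase. Next comes a reaction energy of -54.1 kcal/mol between the separate, relaxed molecules of the two sides, in electronic energy at M06-2X/6-311+G(d,p)//B3LYP-D3(BJ)/def2-SVP in the gas phase. The third figure is a reaction energy of -57.0 kcal/mol between the separate, relaxed molecules of the two sides, in electronic energy at ωB97X-D/6-311+G(d,p)//B3LYP-D3(BJ)/def2-SVP in the gas phase. The fourth is a reaction energy of -57.9 kcal/mol between the separate, relaxed molecules of the two sides, in electronic energy at PBE0-D3(BJ)/def2-TZVP//B3LYP-D3(BJ)/def2-SVP in the gas phase.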